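The question is how high the barrier of the step `C1CC1[N+:1](=[CH2:3])[O-:8].N#CC[CH:4]=[CH2:7]>>N#CC[C@H:4]1[O:8][N:1](C2CC2)[CH2:3][CH2:7]1` is, and how far that number differs between the settings computed.

The ring of atoms in which the bonds change is the ring of the reacting atoms at the transition state: five atoms, running C3, N1, O8, C4, C7 and back to C3, and this transition state has the exo shape. Three of these atoms come from `[CH2:3]=[N+:1]([O-:8])C1CC1`, a nitrone: C3 is a methylene carbon doubly bonded to N1, N1 bears a formal positive charge and the cyclopropyl ring, and O8 is singly bonded to N1 and bears a formal negative charge. The other two come from `[CH2:7]=[CH:4]CC#N`: C4 and C7 are the carbons of the double bond, C7 is the methylene end, and C4 carries the cyanomethyl group. Each end of the chain C3, N1, O8 meets one alkene carbon: C3 meets C7, and O8 meets C4. The new bond C3-C7 therefore joins the two methylene ends, and the new bond O8-C4 forms at the carbon that carries the cyanomethyl group. Two bonds form in this step, and as drawn none breaks. One double bond in each reactant is single in the product. That product, `N#CC[C@@H:4]1[CH2:7][CH2:3][N:1](C2CC2)[O:8]1`, is an isoxazolidine: a saturated five-membered ring of O8, N1, C3, C7 and C4, in which the formal charges on N1 and O8 are gone. Neither the cyano group nor the cyclopropyl ring holds a labelled atom, and both stand unchanged in the product.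

Energies are electronic, at B3LYP-D3(BJ)/def2-SVP; the barrier is counted from the complex of the two partners; each number in a solvent rests on single points at the gas-phase geometries and is set against the gas phase; 0.5 kcal/mol or less counts as about the same. For this step the calculation finds a barrier of 13.2 kcal/mol in the gas phase. The cyano carbon stands two bonds from C4. In the conductor-like model acetonitrile raises the barrier by 1.0 kcal/mol and toluene raises it by 0.6 kcal/mol. In SMD acetonitrile raises the barrier by 0.5 kcal/mol and toluene raises it by 0.3 kcal/mol: both count as about the same as in the gas phase. C4 is the stereocentre drawn in the product. The conductor-like model and SMD lie within 0.5 kcal/mol of each other in the barrier, for each solvent. By charge is meant the IAO charge. The labelled atoms are, as drawn, C3, N1 and O8 of the nitrone and C4 and C7 of the alkene, and at them C3-C7 forms, O8-C4 forms, C3-N1 drops to a single bond and C7-C4 drops to a single bond. The labelled atoms bear 0.30 e less charge, whatever its sign, at the transition state than at the reactant end of the path. Of every 100 steps computed alike whose labelled atoms bear over 0.10 e less charge, signs aside, at the transition state, acetonitrile in the conductor-like model lowers the barrier in 31, leaves it about the same in 36 and raises it in 33: this step is one of the 33 with the higher barrier; in SMD acetonitrile leaves this step's barrier about the same.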